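The bonds to be made in `N#CC/[CH:6]=[S+:8]/[O-:1].C[C:2]#[C:9]Br>>C[C:2]1=[C:9](Br)[O:1][S:8][C@H:6]1CC#N` are C6-C2 and O1-C9. C6-S8 drops to a single bond, and C2-C9 drops to a double bond. C6 carries the methylene group that bears the cyano group, C2 carries a methyl group and C9 carries the bromine. As drawn, from left to right, this step is a 1,3-dipolar cycloaddition of a sulfine (a thiocarbonyl oxide) to an alkyne. The product holds C2, C9, O1, S8 and C6 in one ring. At the saddle point, the reacting atoms form a ring of five atoms.

The saddle point and the minima on both sides were optimised at B3LYP-D3(BJ)/def2-SVP, and every other level here is a single point on those structures. How high is the barrier at each level, and how far does the number differ from one level to the next? What does the reaction energy come to at the same levels? What follows is electronic energy at B3LYP-D3(BJ)/def2-SVP in the gas phase wherever nothing else is named, with each barrier counted from the separated molecules.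

Two of the other levels share the functional name of the geometry's own level, and they come first. For the first of them, in electronic energy in the gas phase, the change from B3LYP-D3(BJ)/def2-SVP to B3LYP/6-31G(d)//B3LYP-D3(BJ)/def2-SVP raises the barrier, counted from the separated molecules, by 8.5 kcal/mol (this shift includes the effect of dropping the dispersion correction). For the second, in electronic energy in the gas phase, the change from B3LYP-D3(BJ)/def2-SVP to B3LYP-D3(BJ)/def2-TZVP//B3LYP-D3(BJ)/def2-SVP raises the barrier, counted from the separated molecules, by 6.9 kcal/mol. For a different functional on the same basis set, in electronic energy in the gas phase, the change from B3LYP-D3(BJ)/def2-SVP to PBE0-D3(BJ)/def2-SVP//B3LYP-D3(BJ)/def2-SVP moves the barrier, counted from the separated molecules, by 0.3 kcal/mol, which counts as about the same. Two levels remain, each with a functional of its own. For the first of these, in electronic energy in the gas phase, the change from B3LYP-D3(BJ)/def2-SVP to ωB97M-V/def2-TZVP//B3LYP-D3(BJ)/def2-SVP raises the barrier, counted from the separated molecules, by 10.3 kcal/mol. For the second, in electronic energy in the gas phase, the change from B3LYP-D3(BJ)/def2-SVP to ωB97X-D/def2-SVP//B3LYP-D3(BJ)/def2-SVP raises the barrier, counted from the separated molecules, by 5.8 kcal/mol.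

The barriers themselves come in the same order of levels, headed by the value of the geometry's own level. Keeping the structures of the saddle point and of the minima on both sides as B3LYP-D3(BJ)/def2-SVP gave them, the barrier in electronic energy above the separated molecules in the gas phase is 13.2 kcal/mol at B3LYP-D3(BJ)/def2-SVP, 21.7 kcal/mol at B3LYP/6-31G(d), 20.1 kcal/mol at B3LYP-D3(BJ)/def2-TZVP, 13.5 kcal/mol at PBE0-D3(BJ)/def2-SVP, 23.5 kcal/mol at ωB97M-V/def2-TZVP and 19.1 kcal/mol at ωB97X-D/def2-SVP.

The remaining question concerns the other end of the path, from the separate reactants to the ring of the product. The calculation yields a reaction energy of -69.3 kcal/mol in electronic energy between the separate, relaxed molecules of the two sides at B3LYP-D3(BJ)/def2-SVP in the gas phase. In the same order of levels, next comes a reaction energy of -60.3 kcal/mol in electronic energy between the separate, relaxed molecules of the two sides at B3LYP/6-31G(d)//B3LYP-D3(BJ)/def2-SVP in the gas phase. After it stands a reaction energy of -51.6 kcal/mol in electronic energy between the separate, relaxed molecules of the two sides at B3LYP-D3(BJ)/def2-TZVP//B3LYP-D3(BJ)/def2-SVP in the gas phase. Then comes a reaction energy of -75.7 kcal/mol in electronic energy between the separate, relaxed molecules of the two sides at PBE0-D3(BJ)/def2-SVP//B3LYP-D3(BJ)/def2-SVP in the gas phase. The fifth value is a reaction energy of -57.8 kcal/mol in electronic energy between the separate, relaxed molecules of the two sides at ωB97M-V/def2-TZVP//B3LYP-D3(BJ)/def2-SVP in the gas phase. The sixth value is a reaction energy of -72.4 kcal/mol in electronic energy between the separate, relaxed molecules of the two sides at ωB97X-D/def2-SVP//B3LYP-D3(BJ)/def2-SVP in the gas phase.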